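The groups flanking the moving bond come first. `[O:2]=[N+:5]([O-])[c:7]1c(nc(N(Cc2ccccc2)C)[n:3][c:1]1-[n:8]1[cH:9]cn[c:10]1[CH3:4])Cl`, molecule A, has an imidazole ring joined through its nitrogen N8 to C1 of a pyrimidine ring. Of the four atoms beside the axis of molecule A, C9 bears a hydrogen, C10 bears a methyl group, N3 is bare and C7 bears a nitro group. `n1[n:15][c:16](-[c:17]2[cH:13]ccc[c:12]2[N+:11]([O-])=O)[n+:14]([O-])c2c1C(OC2(C)C)(C)C`, molecule B, has a benzene ring joined through C17 to C16 of a triazine ring. Of the four atoms beside the axis of molecule B, C13 bears a hydrogen, C12 bears a nitro group, N15 is bare and N14 bears an N-oxide oxygen.

Reading the drawings side by side, each axis links a pair of aromatic rings, and each has a nitro group and a bare ring nitrogen among its flanking atoms. The arrangement differs, though. In A, the nitro group and the bare nitrogen sit on the same ring, the pyrimidine, and the imidazole supplies the other flanking groups. In B, the nitro group sits on the benzene ring, across the axis from the bare nitrogen. The axis of A runs from nitrogen to carbon, while the axis of B runs from carbon to carbon. A pairs a five-membered ring with a six-membered ring, and both rings of B are six-membered.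

These molecules differ in more than the groups next to the axis. The pyrimidine of A also carries a chlorine and an amino group with methyl and benzyl arms, while the triazine of B carries a fused oxygen ring with methyl groups on its carbons.

In each the step is the passage of two linked aromatic rings through a common plane. Note to self: on any drawing of this kind, pair the flanking atoms across the axis before doing anything else. The neural network potential OrbMol v2 provided both geometries and energies.

Start with the pairing in A. Going through the plane brings C10 of molecule A past N3 and C9 past C7. The twist about N8-C1 of molecule A reads 1° at the saddle, against about 40° at the start and about 35° at the end. The torsion angle C10-N8-C1-C7 of molecule A measures 180° at the transition state. Now take the edges in turn. On the edge where C10 of molecule A faces N3, the closest contact at the saddle point is H4···N3 at 2.58 Å. Where C9 of molecule A passes C7, H9···N5 closes to 2.23 Å in the transition state. A turn about C7-N5 of molecule A comes with the motion. The bond and the angle at C1 are worth writing down too. N8-C1 of molecule A stays at 1.40 Å throughout. The angle N8-C1-N3 of molecule A is 117° at the start, 116° at the transition state and 117° at the end.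

Now the same reading for B. Going through the plane brings C12 of molecule B past N15 and C13 past N14. At the saddle point the twist of one ring against the other of molecule B comes to 0°; it is about 55° at the start and about 55° at the end. At the transition state, where C12 of molecule B meets N15, N11···N15 is down to 2.56 Å. The group joined through C12-N11 of molecule B turns as well.

Energies come last in these notes. Gas-phase electronic energy is meant, measured from the first minimum. The path profiles give a climb of 3.7 kcal/mol to the saddle point for molecule A and a barrier of 9.0 kcal/mol for molecule B. One starting conformer of each molecule was followed. Next, the end points of each path. The second minimum of molecule A sits 1.6 kcal/mol above the first. That leaves 2.1 kcal/mol for the reverse step of molecule A. End minus start of molecule B is 0.0 kcal/mol, too little to call one the lower. A single way over the top was found for each molecule, and more may exist. All of these figures come from the same calculation. The potential mimics ωB97M-V in def2-TZVPD. Now the head-to-head entry for my notes. Molecule A passes over a barrier 5.3 kcal/mol lower than that of molecule B.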